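What has to happen to the labelled atoms in `COC(=O)c1ccc(-[c:2]2[n:4][s:1][c:5](=O)[o:7]2)cc1>>COC(=O)c1ccc([C:2]#[N+:4][S-:1])cc1.O=[C:5]=[O:7]`?

Two bonds have to break, C2-O7 and S1-C5, and no two labelled atoms that stand apart on the left become bonded on the right. The step drawn here, read from left to right, is a loss of carbon dioxide from a 1,3,4-oxathiazol-2-one to a nitrile sulfide.

Take the left side slowly. The reactant, `COC(=O)c1ccc(-[c:2]2[n:4][s:1][c:5](=O)[o:7]2)cc1`, is built around a five-membered ring of one sulfur, one nitrogen, one oxygen and two carbons. Going round that ring, C2 is joined to N4, N4 to S1, S1 to C5, C5 to O7, and O7 back to C2. Beyond the ring, C5 bears a carbonyl oxygen that has no label, and C2 bears a benzene ring with the methyl ester group at its para position. This molecule carries no formal charges.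

Now the right side, where two separate molecules stand. The first is `COC(=O)c1ccc([C:2]#[N+:4][S-:1])cc1`, in which C2, N4 and S1 make an open chain. C2-N4 is drawn there as a triple bond. N4 bears a formal positive charge, and S1, attached to N4 alone, bears a formal negative charge. The second is `O=[C:5]=[O:7]`, carbon dioxide, made up of C5, O7 and the unlabelled carbonyl oxygen. C5-O7 rises to a double bond, and C5 now has oxygen as its only partner on both sides.

The geometries come from B3LYP-D3(BJ)/def2-SVP and stay the same at both levels; all energies are electronic energies in the gas phase; a reaction energy is the difference between the separate, relaxed molecules of the two sides. From B3LYP-D3(BJ)/def2-SVP to ωB97M-V/def2-TZVP this step's reaction energy goes from 14.3 kcal/mol to 22.1 kcal/mol: a shift of +7.8 kcal/mol. Within the class, over 261 counted steps, the median shift is +7.5 kcal/mol and eight of ten fall between +6.1 kcal/mol and +9.0 kcal/mol; among those counted, this step lies inside that span. On a further step of the class, the class's rule gives that step's reaction energy at ωB97M-V/def2-TZVP as the one at B3LYP-D3(BJ)/def2-SVP plus 7.5 kcal/mol, usually to within 1.5 kcal/mol, that span's farthest reach from its median; it is the shift's spread that the margin measures: how near either level comes to the true value is another matter. On this step: 14.3 kcal/mol plus 7.5 kcal/mol gives 21.8 kcal/mol; the value computed at ωB97M-V/def2-TZVP is 22.1 kcal/mol, a gap of 0.3 kcal/mol, inside the margin.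

How often such an estimate holds was counted on some computed cases of the class; for further cases it may hold less often.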